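Start with what is drawn. In `CC[C:6](C)=[N+:4]=[N-:3]` the diazo carbon C6 carries an ethyl and a methyl group and is bonded to N4, which is bonded to the end nitrogen N3. In `CO[CH:2]=[CH2:7]` the alkene carbon C2 bears the methoxy group, and C7 is a plain methylene end. The product `CC[C@@:6]1(C)[N:4]=[N:3][CH2:7][C@H:2]1OC` is a ring of five atoms with the nitrogen-nitrogen double bond inside it. To get there, C6-C2 forms and N3-C7 forms, and C2-C7 and C6-N4 each drop to a single bond. C6 ends up with four carbon or nitrogen neighbours and no hydrogen, right beside the carbon that holds the methoxy group.

What would one expect for the climb? The forecaster reasoned that the dialkyl diazo compound is a nucleophilic dipole and that the methoxy group makes the alkene rich in electrons too, so that the transition state should win little from charge transfer. It also expected the junction of a carbon that becomes quaternary with one that becomes tertiary to be costly, and it expected this to push the barrier above that of simpler diazo additions. For the overall energy the forecaster argued that two pi bonds are swapped for two sigma bonds and that the diazo unit gives up its charge separation, so the step should release a lot of energy.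

A convention is needed ahead of the values: unless something else is named, an energy here is an electronic energy at ωB97M-V/def2-TZVP on geometries from B3LYP-D3(BJ)/def2-SVP in the gas phase, and a barrier is counted from the separated molecules. For this saddle point the calculation gives a 17.0 kcal/mol barrier in electronic energy above the separated molecules at ωB97M-V/def2-TZVP//B3LYP-D3(BJ)/def2-SVP in the gas phase. On the height of the climb, the blind forecast of 24.0 kcal/mol for the barrier in electronic energy above the separated molecules at ωB97M-V/def2-TZVP//B3LYP-D3(BJ)/def2-SVP in the gas phase lies 7.0 kcal/mol over the calculated value. The ring closure itself comes with a reaction energy in electronic energy between the separate, relaxed molecules of the two sides at ωB97M-V/def2-TZVP//B3LYP-D3(BJ)/def2-SVP in the gas phase that comes to -38.1 kcal/mol. The blind forecast of -36.0 kcal/mol for the reaction energy in electronic energy between the separate, relaxed molecules of the two sides at ωB97M-V/def2-TZVP//B3LYP-D3(BJ)/def2-SVP in the gas phase lies 2.1 kcal/mol over the calculated value.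

The same saddle point can be quoted from another starting point. The two partners can settle into a complex ahead of the reaction, and counting from there leaves a 21.2 kcal/mol barrier in electronic energy above the complex of the two partners at ωB97M-V/def2-TZVP//B3LYP-D3(BJ)/def2-SVP in the gas phase.

Next, the method applied to the fixed geometries: with the saddle point and the minima on both sides kept as optimised at B3LYP-D3(BJ)/def2-SVP, the barrier in electronic energy above the separated molecules in the gas phase comes to 13.5 kcal/mol at B3LYP-D3(BJ)/def2-SVP, 16.4 kcal/mol at B3LYP-D3(BJ)/def2-TZVP, 13.0 kcal/mol at PBE0-D3(BJ)/def2-SVP, 15.2 kcal/mol at PBE0-D3(BJ)/def2-TZVP and 17.0 kcal/mol at ωB97M-V/def2-TZVP. Against the geometry's own method, in electronic energy in the gas phase, the change from B3LYP-D3(BJ)/def2-SVP to B3LYP-D3(BJ)/def2-TZVP//B3LYP-D3(BJ)/def2-SVP raises the barrier, counted from the separated molecules, by 2.9 kcal/mol. With the other functional, in electronic energy in the gas phase, the change from B3LYP-D3(BJ)/def2-SVP to PBE0-D3(BJ)/def2-SVP//B3LYP-D3(BJ)/def2-SVP moves the barrier, counted from the separated molecules, by 0.4 kcal/mol, which counts as about the same.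

Finally the surroundings. For the polar medium, going from the gas phase to the SMD (solvation model based on density) continuum model of acetonitrile at B3LYP-D3(BJ)/def2-SVP, in electronic energy, moves the barrier, counted from the separated molecules, by 0.5 kcal/mol, which counts as about the same. For the aromatic one, going from the gas phase to the SMD (solvation model based on density) continuum model of toluene at B3LYP-D3(BJ)/def2-SVP, in electronic energy, moves the barrier, counted from the separated molecules, by 0.5 kcal/mol, which counts as about the same.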